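I start with what is drawn. One molecule is `[CH2:7]=[N+:2]=[N-:9]`. Its three heavy atoms form a chain: C7 at one end with two hydrogens, N2 in the middle, N9 bare at the other end. The other molecule is `C/[CH:8]=[CH:3]/C1CCCC1`. C8 and C3 share the double bond, and each keeps one hydrogen. C8 carries a methyl group. C3 carries a cyclopentyl ring, joined through one of its five ring carbons. Neither group holds anything but carbon and hydrogen.

The ends of the chain must reach the ends of the double bond. I see two ways to do that, and two bonds form on each. On path 1, C7-C8 forms and N9-C3 forms. I write that out as `[CH2:7]=[N+:2]=[N-:9].C/[CH:8]=[CH:3]/C1CCCC1>>C[C@H:8]1[CH2:7][N:2]=[N:9][C@@H:3]1C1CCCC1`. On path 2, C7-C3 forms and N9-C8 forms. I write that out as `[CH2:7]=[N+:2]=[N-:9].C/[CH:8]=[CH:3]/C1CCCC1>>C[C@@H:8]1[N:9]=[N:2][CH2:7][C@H:3]1C1CCCC1`. On both, C7-N2 drops to a single bond, and the bond between C3 and C8 drops to a single bond. Both products hold a ring of five atoms with a nitrogen-nitrogen double bond. The neighbours differ. Path 1 sets the methyl-bearing carbon beside C7 and the ring-bearing carbon beside N9. Path 2 swaps them. At each transition state the reacting atoms form a ring of five atoms.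

Which way should it go, from the structures alone? The forecaster reasoned that the two alkyl groups would push on the double bond nearly alike. It reasoned that the choice would then come down to how the ends of the chain sit against the two groups. The forecaster expected that C7 with its two hydrogens would bond earlier and tighter than the bare N9. It judged that C7 should land on the carbon with the smaller group. The forecaster thought that the cyclopentyl ring would sweep a larger volume near the new bond than the methyl group. It argued that path 1 would leave the ring beside the less demanding contact with N9, while path 2 would press the ring hydrogens against the hydrogens on C7. The forecaster expected that path 1 would have the lower barrier.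

Energies come next. The setting, unless another is named: electronic energy, ωB97M-V/def2-TZVP//B3LYP-D3(BJ)/def2-SVP, the gas phase, with a barrier measured from the separated molecules. The blind forecast that path 1 would have the lower barrier does not hold: the barrier in electronic energy above the separated molecules at ωB97M-V/def2-TZVP//B3LYP-D3(BJ)/def2-SVP in the gas phase on path 2, 18.7 kcal/mol, and that on path 1, 19.1 kcal/mol, are about the same.

Now I walk each path to its saddle point. By bond order is meant the Wiberg bond order in the IAO basis, by charge the IAO charge, at B3LYP-D3(BJ)/def2-SVP. I take path 1. Its optimised structure has C7-C8 at 2.23 Å and N9-C3 at 2.33 Å at the transition state of path 1. I turn to path 2. Its optimised saddle point has C7-C3 at 2.25 Å and N9-C8 at 2.30 Å at the transition state of path 2.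

Now the gap between the two barriers. The barrier in electronic energy above the separated molecules at ωB97M-V/def2-TZVP//B3LYP-D3(BJ)/def2-SVP in the gas phase of path 1 and that of path 2 lie 0.4 kcal/mol apart, which counts as about the same. I commit to the plain reading: path 2 and path 1 lie too close to name a winner.

Where do the saddle points sit along the way? The transition state is early in both paths.

Next I look at the two alkene carbons. On path 1 I find C8 with a charge of -0.13 e at the transition state of path 1 and C3 with a charge of -0.16 e. On path 2 I find C3 with a charge of -0.14 e at the transition state of path 2 and C8 with a charge of -0.15 e. The ends of the chain come next. The two paths are about the same in the charge on C7 and the charge on N9, all at the transition state.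

Then I go to the far end of each path, the two products. The reaction energy in electronic energy between the separate, relaxed molecules of the two sides at ωB97M-V/def2-TZVP//B3LYP-D3(BJ)/def2-SVP in the gas phase on path 2, -39.5 kcal/mol, and that on path 1, -39.1 kcal/mol, are about the same.

One check remains, the barriers at the level of the geometries. The barrier in electronic energy above the separated molecules at B3LYP-D3(BJ)/def2-SVP in the gas phase on path 2, 15.0 kcal/mol, and that on path 1, 15.0 kcal/mol, are about the same.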